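What stays the same in both reactions is the reacting core, and a careful reader wants it in view before any number: `COC[C:6]([C-:4](C#N)[N+:2](C(C)C)=[CH2:8])=[O:9]>>COC[C:6]1=[C:4](C#N)[N:2](C(C)C)[CH2:8][O:9]1`. That is the methoxymethyl member; the propyl member starts from `[CH2:8]=[N+:2]([C-:4](C#N)[C:6](=[O:9])CCC)C(C)C`. In each, N2 carries the isopropyl group, the formal positive charge and a double bond to the methylene carbon C8; C4 carries the cyano group and the formal negative charge; C6 is the carbonyl carbon, double-bonded to O9. The product in each case holds a five-membered ring. C8-O9 forms, the one new bond as drawn. N2-C8 drops to a single bond, C6-O9 drops to a single bond, and C4-C6 rises to a double bond.

One thing differs: the group on C6. Both groups attach through a methylene carbon, and they part company at the next atom along, an oxygen in the methoxymethyl group and a carbon in the propyl group. C6 is bonded directly to O9, one end of the new bond. The change therefore stands next to an atom that gains a bond, on a carbon whose own bonds to C4 and O9 are rewritten.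

What has to be known? Does this swap touch the barrier at all, and by how much? Does the new bond stand at another point at the transition state? Does the end of the step move?

Energies need a convention first. Unless something else is named, an energy here is an electronic energy at ωB97M-V/def2-TZVP on geometries from B3LYP-D3(BJ)/def2-SVP in the gas phase and a barrier is counted from the reactant at its lowest located minimum. On the barrier, going from the propyl member to the methoxymethyl member raises the barrier in electronic energy above the reactant at its lowest located minimum at ωB97M-V/def2-TZVP//B3LYP-D3(BJ)/def2-SVP in the gas phase by 1.2 kcal/mol, from 5.4 kcal/mol to 6.6 kcal/mol.

A gap alone leaves the saddle points unexamined, and they come next. The bond to ask about is C8-O9, whose end O9 is bonded to the carbon with the changed group. Measuring its progress needs one scale: the bond orders are of Wiberg's kind, in the IAO basis, at B3LYP-D3(BJ)/def2-SVP. How far has C8-O9 come in each member? In the computed saddle points, the share of its change in bond order that C8-O9 has made at the transition state of the propyl member, 34%, and that at the transition state of the methoxymethyl member, 36%, are about the same. And where on the path do the two saddle points lie? The transition state is early in both members.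

The end of the step needs checking too, the closed ring against the open reactant. The reaction energy in electronic energy between the reactant and the product, each at its lowest located minimum at ωB97M-V/def2-TZVP//B3LYP-D3(BJ)/def2-SVP in the gas phase for the propyl member, -11.1 kcal/mol, and that for the methoxymethyl member, -10.4 kcal/mol, are about the same.

One check is left. What do the two barriers come to at the level of the geometries? The barrier in electronic energy above the reactant at its lowest located minimum at B3LYP-D3(BJ)/def2-SVP in the gas phase for the propyl member, 7.1 kcal/mol, and that for the methoxymethyl member, 7.6 kcal/mol, are about the same.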